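The ring in which the bonds change, at the saddle point of `[H]/[N:1]=[CH:3]/[CH:2]=[CH:9]/O.C=[CH:8]C>>C=[C:8](C)[CH:9](O)/[CH:2]=[CH:3]\[NH2:1]`, is made of six reacting atoms: C8, H8, N1, C3, C2 and C9. A class here gathers steps in which the same bonds change; in this step a carbon-carbon bond forms, a hydrogen-nitrogen bond forms, a carbon-hydrogen bond breaks, a carbon-carbon single bond becomes a double bond, a carbon-carbon double bond becomes a single bond and a carbon-nitrogen double bond becomes a single bond; its fellow members are steps that start from two molecules, from a public data set, recomputed here. Membership goes by the changing bonds and by which of them share an atom, not by what else the molecules bear; the largest member has 9 non-hydrogen atoms.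

One molecule, `[H]/[N:1]=[CH:3]/[CH:2]=[CH:9]/O`, is a chain of N1, C3, C2 and C9. N1 carries one hydrogen and is double-bonded to C3; C3 and C2 are joined by a single bond, C2 and C9 by a double bond. C2, C3 and C9 each carry one hydrogen. C9 also bears a hydroxyl group, which stands trans to C3 across the double bond to C2. The other molecule, `C=[CH:8]C`, is propene. Its central carbon, C8, bears the methyl group, the methylene end of the double bond, and H8. In the step, C8-H8 breaks and H8 passes to N1, where N1-H8 forms. C9-C8 forms as the new carbon-carbon bond. Along the chain, N1-C3 drops to a single bond, C2-C3 rises to a double bond and C9-C2 drops to a single bond. In the product, `C=[C:8](C)[CH:9](O)/[CH:2]=[CH:3]\[NH2:1]`, C8 bears C9 in place of H8, C9 bears C8, the hydroxyl group and one hydrogen, and N1 bears two hydrogens. C9 and N1 stand cis across the new double bond.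

The two barriers told here count from the separated molecules; in this class two molecules meet at the saddle point; all at B3LYP-D3(BJ)/def2-SVP in the gas phase, the geometries and harmonic frequencies too. No vibration is ever at rest; what all of them keep at absolute zero is the zero-point energy, and its change enters the barrier. This step's barrier goes from 31.7 kcal/mol in electronic energy to 30.4 kcal/mol with zero-point energy: by -1.3 kcal/mol. 48 steps counted for the class: a median correction of -1.2 kcal/mol, four in five between -2.0 kcal/mol and -0.3 kcal/mol; this step's correction lies inside that range. With only the electronic barrier of a further step in hand: take off 1.2 kcal/mol, keep 0.9 kcal/mol as margin; at least four of five counted steps lay inside. 31.7 kcal/mol less 1.2 kcal/mol leaves 30.5 kcal/mol; computed: 30.4 kcal/mol; the gap, 0.1 kcal/mol, lies inside the margin. With the geometries unchanged, a better level, ωB97M-V/def2-TZVP, gives this step an electronic barrier of 38.8 kcal/mol.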